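A: In `O=[N+]([O-])c1cccc(/[CH:3]=[CH:6]/[O:5][CH2:9][C:8]#[CH:1])c1>>O=[N+]([O-])c1cccc([C@H:3]([CH:1]=[C:8]=[CH2:9])[CH:6]=[O:5])c1`, C3-C1 forms and O5-C9 breaks. C3 carries the 3-nitrophenyl group here.

B: And the partner reaction?

A: `CCOC(=O)/[CH:3]=[CH:6]/[O:5][CH2:9][C:8]#[CH:1]>>CCOC(=O)[C@H:3]([CH:1]=[C:8]=[CH2:9])[CH:6]=[O:5]` has the same labels and the same two bonds at stake. C3 carries the ethoxycarbonyl group there, and that group is the one change.

B: C3 gains a bond, so the varied group stands directly on an end of C3-C1. C6 and O5 lie between C3 and C9. What does that leave open? How high is the barrier in each member? How far has each bond come at the transition state? Where does each step end?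

A: Start with the height. Energies are given in electronic energy at ωB97M-V/def2-TZVP//B3LYP-D3(BJ)/def2-SVP in the gas phase, unless something else is named, and a barrier is counted from the reactant at its lowest located minimum. From the ethoxycarbonyl member to the 3-nitrophenyl member the barrier in electronic energy above the reactant at its lowest located minimum at ωB97M-V/def2-TZVP//B3LYP-D3(BJ)/def2-SVP in the gas phase goes down by 3.2 kcal/mol, from 34.7 kcal/mol to 31.5 kcal/mol.

B: Now the transition states. What do the reacting atoms form?

A: A ring of six atoms in each member. The ethoxycarbonyl member's transition state is s-cis: the non-reacting carbonyl group on C3 has its oxygen on the same side of its bond to C3 as the double bond C3-C6.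

B: The group sits on C3, and the next thing to ask about is C3-C1. How far has it come in each member? Then O5-C9: how far has that one come? And how evenly do the two change?

A: The bond orders are of Wiberg's kind, in the IAO basis, at B3LYP-D3(BJ)/def2-SVP. The two members are about the same in the mean share of their change in bond order that the two forming and breaking bonds have made, the share of its change in bond order that C3-C1 has made, the share of its change in bond order that O5-C9 has made and the synchronicity, all at the transition state.

B: And the place of the saddle point on the path?

A: The transition state is early in both members.

B: On to the products. C6-O5 rises to a double bond, C9-C8 rises to a double bond, C1-C8 drops to a double bond and C3-C6 drops to a single bond. Where does each step end?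

A: The reaction energy in electronic energy between the separate, relaxed molecules of the two sides at ωB97M-V/def2-TZVP//B3LYP-D3(BJ)/def2-SVP in the gas phase for the 3-nitrophenyl member, -19.3 kcal/mol, is lower than that for the ethoxycarbonyl member, -15.7 kcal/mol.

B: And the two barriers on the geometries' own footing?

A: In the calculation, the barrier in electronic energy above the reactant at its lowest located minimum at B3LYP-D3(BJ)/def2-SVP in the gas phase for the 3-nitrophenyl member, 27.3 kcal/mol, is lower than that for the ethoxycarbonyl member, 30.2 kcal/mol.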